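`Fc1c[c:3]2c(cc1-c1cccc(Cl)c1)[c:10]([C:4](=[O:9])[O-:7])[n:2][o:1]2`

Start with what stays the same in both reactions. Each begins with a carboxylate carbon, C4, on C10 of a ring that holds N2 and O1, and that ring is fused to a benzene ring carrying a fluorine. Take the 3-chlorophenyl member as drawn: `Fc1c[c:3]2c(cc1-c1cccc(Cl)c1)[c:10]([C:4](=[O:9])[O-:7])[n:2][o:1]2>>[O:9]=[C:4]=[O:7].Fc1c[c:3]([O-:1])c([C:10]#[N:2])cc1-c1cccc(Cl)c1`. Read it from left to right. Two bonds break. C4-C10 breaks and carbon dioxide leaves; N2-O1 breaks too, and you end with a cyano group on the benzene ring and a negative charge on O1. The isopropyl member, `CC(C)c1cc2c(C(=O)[O-])noc2cc1F`, undergoes the same change.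

What has been altered? One group: 3-chlorophenyl in one member, isopropyl in the other. Where does it sit? On a benzene carbon next to the carbon that bears fluorine. That carbon is bonded to no labelled atom, and the group stands away from every atom that gains or loses a bond. Does a group out there touch the barrier at all? Does it touch the way the bonds break?

Now the energies. What follows is electronic energy at ωB97M-V/def2-TZVP on geometries from B3LYP-D3(BJ)/ma-def2-SVP (with p functions on hydrogen) in a conductor-like polarizable continuum model of acetonitrile, with each barrier counted from the reactant at its lowest located minimum, wherever nothing else is named; the geometries were optimised in that medium too. Going from the isopropyl member to the 3-chlorophenyl member lowers the barrier in electronic energy above the reactant at its lowest located minimum at ωB97M-V/def2-TZVP//B3LYP-D3(BJ)/ma-def2-SVP (with p functions on hydrogen) in a conductor-like polarizable continuum model of acetonitrile by 1.4 kcal/mol, from 27.8 kcal/mol to 26.4 kcal/mol.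

Next, the transition states. Bond orders are Wiberg bond orders in the IAO basis and charges are IAO charges, at B3LYP-D3(BJ)/ma-def2-SVP (with p functions on hydrogen). The benzene ring that carries the group is also joined to O1 through C3. The bond to ask about is therefore N2-O1, set against C4-C10. How do the two stand in the 3-chlorophenyl member? At the transition state of the 3-chlorophenyl member, C4-C10 is less advanced than N2-O1. And in the isopropyl member? At the transition state of the isopropyl member, C4-C10 is less advanced than N2-O1. Where on the path does the saddle point stand? The transition state is central in both members. What about the charges on the atoms involved, and how evenly the bonds change? The two members are about the same in the mean share of their change in bond order that the two breaking bonds have made, the charge on C4, the charge on C10, the charge on N2, the charge on O1 and the synchronicity, all at the transition state.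

Where does the step end? The reaction energy in electronic energy between the separate, relaxed molecules of the two sides at ωB97M-V/def2-TZVP//B3LYP-D3(BJ)/ma-def2-SVP (with p functions on hydrogen) in a conductor-like polarizable continuum model of acetonitrile for the 3-chlorophenyl member, -26.0 kcal/mol, is lower than that for the isopropyl member, -24.0 kcal/mol.

Back to the barriers, then: the barrier in electronic energy above the reactant at its lowest located minimum at B3LYP-D3(BJ)/ma-def2-SVP (with p functions on hydrogen) in a conductor-like polarizable continuum model of acetonitrile for the 3-chlorophenyl member, 18.7 kcal/mol, is lower than that for the isopropyl member, 20.0 kcal/mol.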